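`CO[C:8]1=[CH:12][CH2:5][CH2:3][CH:7]=[C:1]1C.N#C/[CH:11]=[CH:4]/C#N`

The bonds to make and break are H5-C11, H3-C4, H5-C5 and C3-H3, in this reaction: `CO[C:8]1=[CH:12][CH2:5][CH2:3][CH:7]=[C:1]1C.N#C/[CH:11]=[CH:4]/C#N>>CO[c:8]1[cH:12][cH:5][cH:3][cH:7][c:1]1C.N#C[CH2:11][CH2:4]C#N`. As drawn, from left to right, this step is a transfer of two hydrogens from a dihydroarene to an alkene, drawn as one step. Start with the dihydroarene, `CO[C:8]1=[CH:12][CH2:5][CH2:3][CH:7]=[C:1]1C`: a six-membered ring of C8, C12, C5, C3, C7 and C1, with ring double bonds drawn at C8-C12 and C7-C1. C8 bears a methoxy group, C1 a methyl group, and C12 and C7 one hydrogen each. C5 and C3 are neighbouring methylene carbons: C5 carries H5 plus a second hydrogen, C3 carries H3 plus a second hydrogen. The alkene is `N#C/[CH:11]=[CH:4]/C#N`: C11 and C4 are joined by a double bond, each bears one hydrogen and one cyano group, and the two cyano groups are drawn trans. Now the bookkeeping. Two bonds break, both on the ring: H5-C5 and C3-H3. Two bonds form at the alkene carbons: H5-C11 and H3-C4. C11-C4 drops to a single bond. In the ring, C5-C3, C5-C12, C3-C7 and C1-C8 gain double-bond character, and C8-C12 and C7-C1 are no longer drawn as localised double bonds. New in `CO[c:8]1[cH:12][cH:5][cH:3][cH:7][c:1]1C` is the benzene ring, where C5 and C3 each bear one hydrogen. New in `N#C[CH2:11][CH2:4]C#N` is a saturated two-carbon link, where C11 and C4 each bear two hydrogens and a cyano group. Harmonic frequencies, geometries and energies all come from B3LYP-D3(BJ)/def2-SVP; ideal gases, 1 atm each, 298.15 K; both barriers are heights above the separated molecules; throughout this class two molecules meet at the saddle point. A free energy of activation holds more than the electronic barrier: the changes in zero-point energy and thermal enthalpy, and the entropy change times minus the temperature. On this step a correction of +9.2 kcal/mol links the electronic barrier, 16.1 kcal/mol, to the barrier in free energy, 25.3 kcal/mol. By itself the entropy term is +12.8 kcal/mol: two molecules that moved freely are one unit at the saddle point, and that motion is now vibration. The corrections of 50 counted steps of the class have a median of +8.7 kcal/mol; four fifths lie from +8.4 kcal/mol to +9.8 kcal/mol; the step told here lies inside that range. A margin of 1.1 kcal/mol around the electronic barrier plus 8.7 kcal/mol took in at least four in five of these steps: keep it for a further step. Checked on this step itself: 24.8 kcal/mol from the rule, 25.3 kcal/mol from the calculation, a distance of 0.5 kcal/mol, inside the margin. With the geometries unchanged, a better level, ωB97M-V/def2-TZVP, gives this step an electronic barrier of 27.7 kcal/mol.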